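I need two new bonds in `[CH2:2]=[S+:5][O-:6].O=C(C1CC1)[CH:3]=[CH2:7]>>O=C(C1CC1)[C@H:3]1[CH2:2][S:5][O:6][CH2:7]1`: C2-C3 and O6-C7. Nothing on the drawing breaks outright. C3-C7 drops to a single bond. C2-S5 drops to a single bond. The step drawn here, read from left to right, is a 1,3-dipolar cycloaddition of a sulfine (a thiocarbonyl oxide) to an alkene.

I check the atoms. C2 is the methylene end of the sulfine, bonded to S5, and S5 carries O6. C3 bears the carbonyl group with its cyclopropane ring, and C7 is the methylene end of the alkene. So C2 goes onto C3 and O6 goes onto C7. C3, C2, S5, O6 and C7 make a five-membered ring in the product. The cyclopropane ring and the carbonyl group stay as drawn.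

Now I fix the structures I work with. The saddle point and the minima on both sides were optimised at B3LYP-D3(BJ)/def2-SVP in gas phase. At the saddle point the reacting atoms form a ring of five atoms, endo, with the carbonyl group s-cis to the reacting C3-C7 double bond. Every other level is a single point on those structures. How high is the barrier at the geometry's own level? What does each other level give for it? And what does each give for the reaction energy?

Barriers are counted from the separated molecules; unless something else is named they are given in electronic energy, in the gas phase, at B3LYP-D3(BJ)/def2-SVP. The step carries a 4.5 kcal/mol barrier in electronic energy above the separated molecules at B3LYP-D3(BJ)/def2-SVP in the gas phase. I take the levels on the basis set of the geometry, then the level with another basis set. The first single point shows a 12.5 kcal/mol barrier in electronic energy above the separated molecules at B3LYP/def2-SVP//B3LYP-D3(BJ)/def2-SVP in the gas phase. The second has a 3.8 kcal/mol barrier in electronic energy above the separated molecules at PBE0-D3(BJ)/def2-SVP//B3LYP-D3(BJ)/def2-SVP in the gas phase. The third comes out with an 8.8 kcal/mol barrier in electronic energy above the separated molecules at M06-2X/6-311+G(d,p)//B3LYP-D3(BJ)/def2-SVP in the gas phase.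

Now the other end of the path, in the same order of levels. I start from a reaction energy in electronic energy between the separate, relaxed molecules of the two sides at B3LYP-D3(BJ)/def2-SVP in the gas phase that comes to -44.0 kcal/mol. The first single point brings a reaction energy in electronic energy between the separate, relaxed molecules of the two sides at B3LYP/def2-SVP//B3LYP-D3(BJ)/def2-SVP in the gas phase that comes to -36.9 kcal/mol. The second holds a reaction energy in electronic energy between the separate, relaxed molecules of the two sides at PBE0-D3(BJ)/def2-SVP//B3LYP-D3(BJ)/def2-SVP in the gas phase that comes to -51.4 kcal/mol. The third ends on a reaction energy in electronic energy between the separate, relaxed molecules of the two sides at M06-2X/6-311+G(d,p)//B3LYP-D3(BJ)/def2-SVP in the gas phase that comes to -47.9 kcal/mol.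

How far does each barrier sit from the one at the geometry's own level? I begin with the dispersion term on its own. At B3LYP-D3(BJ)/def2-SVP, in electronic energy, the D3(BJ) dispersion term lowers the barrier, counted from the separated molecules, by 8.0 kcal/mol. Next I take the level that shares the basis set. In electronic energy in the gas phase, the change from B3LYP-D3(BJ)/def2-SVP to PBE0-D3(BJ)/def2-SVP//B3LYP-D3(BJ)/def2-SVP moves the barrier, counted from the separated molecules, by 0.7 kcal/mol, which counts as about the same. I finish with the level on the other basis set. In electronic energy in the gas phase, the change from B3LYP-D3(BJ)/def2-SVP to M06-2X/6-311+G(d,p)//B3LYP-D3(BJ)/def2-SVP raises the barrier, counted from the separated molecules, by 4.3 kcal/mol. Outside that comparison, ωB97M-V/def2-TZVP, which benchmarks usually find more accurate, gives this step a barrier of 15.5 kcal/mol and a reaction energy of -35.2 kcal/mol on the same geometries.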